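`[N-:6]=[N+:4]=[O:3].CCC[C:1]1=[CH:5]CCCC1>>CCC[C@:1]12CCCC[C@H:5]1[O:3][N:4]=[N:6]2`

`[N-:6]=[N+:4]=[O:3].CCOC(=O)[C:1]1=[CH:5]CCCC1>>CCOC(=O)[C@:1]12CCCC[C@H:5]1[O:3][N:4]=[N:6]2`

Taken from left to right as drawn, each of the two reactions is a 1,3-dipolar cycloaddition of nitrous oxide to an alkene.

In the propyl member and the ethoxycarbonyl member alike, the left-hand side holds nitrous oxide, with its chain of atoms N6, N4 and O3, and a cyclohexene whose ring double bond lies between C1 and C5. C5 carries a hydrogen, and C1 carries the group that differs. On the right-hand side, each reaction has one molecule in place of those two. In both reactions, two bonds are new: O3-C5 forms and N6-C1 forms. None breaks. The O3-N4 bond drops to a single bond, and the C1-C5 bond drops to a single bond. O3, N4, N6, C1 and C5 now make a ring of five atoms, and this ring shares the C1-C5 bond with the six-membered carbon ring. The one change from member to member is the group on C1: a propyl chain in the propyl member, and in the ethoxycarbonyl member an ester group joined through its carbonyl carbon. The two oxygens of that ester group are bonded to the carbonyl carbon, one atom out from C1. On both sides of each reaction, the changed group stands directly on C1, an atom whose bonds change, and C1 is next to C5.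

Neither the kind of energy nor the level changes: each number is an electronic reaction energy at B3LYP-D3(BJ)/def2-SVP; for both members the reaction energy is taken between the separate, relaxed molecules of the two sides, right-hand side less left-hand side; in the solvent model no structure is relaxed again: reactants and products stand as optimised in the gas phase; a difference of 1.0 kcal/mol or less is too close to call; above that, the lower reaction energy is the more negative or less positive one.

Taken in the gas phase, the reaction energy is -8.4 kcal/mol in the propyl member's case and -2.5 kcal/mol in the ethoxycarbonyl member's; the two differ by 5.9 kcal/mol, with the propyl member the lower.

The propyl member's reaction energy in a conductor-like polarizable continuum model of acetonitrile amounts to -10.9 kcal/mol, the ethoxycarbonyl member's to -3.9 kcal/mol; the two differ by 7.0 kcal/mol, with the propyl member the lower.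

On paper, the ethoxycarbonyl member's reaction forwards and the propyl member's backwards add up to an exchange, whose energy is the ethoxycarbonyl member's reaction energy less the propyl member's.

Putting the conductor-like model of acetonitrile in place of the gas phase shifts the propyl member's reaction energy by -2.5 kcal/mol and the ethoxycarbonyl member's by -1.4 kcal/mol; the difference between the two changes by 1.1 kcal/mol, from +5.9 kcal/mol to +7.0 kcal/mol.

In this class, where 242 pairs of 211 reactions are counted, a reaction energy shifts by 1.8 kcal/mol in the median, a difference by 0.6 kcal/mol (sizes only); eight in ten differences change by 1.3 kcal/mol at most; of 177 pairs with a lower member in the gas phase, that member is still the lower in the conductor-like model of acetonitrile in 161, the other one in 1, and the call is too close in 15; this pair was itself counted for the class.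

On a further pair from this class, take the difference as it stands in the gas phase and use that value in the conductor-like model of acetonitrile: eight pairs out of ten stay within 1.3 kcal/mol; of the 177 ranked pairs the ranking survives in 161; one reaction energy alone shifts by 1.8 kcal/mol in the median, at least double the 0.6 kcal/mol of a difference; agreement between the two settings is counted; the accuracy of the continuum model is a separate matter.

Carried over unchanged, this pair's difference would be off by 1.1 kcal/mol, within the 1.3 kcal/mol allowed; the ranking is the same both times: the propyl member lies lower in the gas phase and in the conductor-like model of acetonitrile.

How often such an estimate holds was counted on some computed cases of the class; for further cases it may hold less often.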